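The question is how high the barrier of the step `c1ccc([C:6]#[N+:9][S-:4])cc1.C[Si](C)(C)[C:5]#[CH:2]>>C[Si](C)(C)[c:5]1[s:4][n:9][c:6](-c2ccccc2)[cH:2]1` stands and what its transition state looks like. The forecaster had the drawn structures before it, together with the bonds that change, and it saw no number of the calculation: neither a length nor an energy nor a bond order. As drawn, from left to right, this step is a 1,3-dipolar cycloaddition of a nitrile sulfide to an alkyne. Partner A is `[S-:4][N+:9]#[C:6]c1ccccc1`, which bears S4, C6 and N9, and partner B is `[CH:2]#[C:5][Si](C)(C)C`, which bears C2 and C5.

In partner A, C6 carries the phenyl ring and is joined by a triple bond to N9, and N9 carries S4, the terminal atom with the formal negative charge. In partner B, C2 carries the terminal hydrogen, C5 carries the trimethylsilyl group, and a triple bond joins the two. The drawing pairs C6 with C2 and S4 with C5. Two bonds form, C6-C2 and S4-C5. The product `C[Si](C)(C)c1cc(-c2ccccc2)ns1` has a five-membered ring of sulfur, nitrogen and three carbon atoms, with the phenyl ring and the trimethylsilyl group as its substituents.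

The forecaster reasoned that partner A was a fragile, high-energy dipole with a small gap between its frontier orbitals. It reasoned that the phenyl group on C6 would damp that reactivity only mildly. The forecaster inferred the height of the barrier from this reactivity. For the lengths, the forecaster thought of sulfur as the large, soft end of the dipole. It reasoned that a bond to sulfur would be intrinsically long. The forecaster expected S4-C5 to sit well beyond a normal carbon-sulfur bond length at the transition state, and it expected C6-C2 to be the shorter of the two distances. The forecaster reasoned that a strongly exothermic ring closure would push the transition state toward the reactant side. It expected both bonds to be still long there and the saddle point to be early.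

The calculation now takes these points in turn. The path has a single stage, and its saddle point has a single imaginary frequency of 356i cm-1. Of the stretching of the two forming bonds in the imaginary mode, C6-C2 makes up 84%.

For the height of that saddle point, here the level is ωB97M-V/def2-TZVP//B3LYP-D3(BJ)/def2-SVP in the gas phase, energies are told in electronic energy and a barrier is measured from the complex of the two partners, save where something else is named. The calculation gives a 14.8 kcal/mol barrier above the complex of the two partners, in electronic energy at ωB97M-V/def2-TZVP//B3LYP-D3(BJ)/def2-SVP in the gas phase. The blind forecast of 14.0 kcal/mol for the barrier in electronic energy above the complex of the two partners at ωB97M-V/def2-TZVP//B3LYP-D3(BJ)/def2-SVP in the gas phase came out 0.8 kcal/mol too low, which counts as a hit. The step as a whole comes with a reaction energy that comes to -76.1 kcal/mol between the minima at the two ends of the path, in electronic energy at ωB97M-V/def2-TZVP//B3LYP-D3(BJ)/def2-SVP in the gas phase.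

The geometry of the saddle point is the next matter. The optimised structure has C6-C2 measuring 2.24 Å at the transition state. The forecast of 2.25 Å for C6-C2 came out 0.01 Å too long, which counts as a hit. At the sulfur end of partner A, the saddle point shows S4-C5 measuring 2.90 Å. The forecast of 2.55 Å for S4-C5 came out 0.35 Å too short. At the product end, the ring holds C6-C2 measuring 1.44 Å at the product end of the path and S4-C5 measuring 1.73 Å.

What remains is how far the bonds have come at the saddle point. Bond orders are Wiberg bond orders in the IAO basis and charges are IAO charges, at B3LYP-D3(BJ)/def2-SVP. Between the partners, partner A has given up 0.03 e of charge at the transition state, and partner B has taken up 0.03 e of charge at the transition state. In the forming bonds, the saddle point carries a bond order of 0.26 for C6-C2 at the transition state and a bond order of 0.19 for S4-C5. C6-C2 has covered 21% of the way to its product bond order, and S4-C5 has covered 16% of the way to its product bond order. The two triple bonds of the drawing stand beside these with a bond order of 2.14 for C6-N9 and a bond order of 2.64 for C2-C5. The two forming bonds have made 18% of their change in bond order on average, with a synchronicity of 0.87 at the transition state. The blind forecast that the transition state would be early holds: the saddle point is early.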